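How high is the barrier of this step, and how far does it differ from one set of surroundings to another?

Let us begin with the drawing: `c1ccc([C:6]([CH:5]=[C:2]=[O:8])=[O:1])cc1.C[C:9]#[C:7]C>>C[c:9]1[o:1][c:6](-c2ccccc2)[cH:5][c:2](=[O:8])[c:7]1C`. Two molecules stand on the left. One of them carries a phenyl group on C6, and C6 also bears the carbonyl oxygen O1. C5 stands next to C6, carries one hydrogen and links C6 to C2. C2 is the ketene carbon, double-bonded to C5 and to O8, with no other group on it. The second molecule is an alkyne: C9 and C7 share a triple bond and each carries one methyl group, so the two ends are identical as drawn.

Now read the right-hand side. The product has one new ring of six atoms, and one of those six is an oxygen. Walk around it: O1, C9, C7, C2, C5, C6 and back to O1. The phenyl group stands on C6, the methyl groups stand on C9 and C7, the hydrogen stands on C5, and O8 sits on C2 outside the ring as a ketone oxygen.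

Set the two sides next to each other and the work of the step can be read off. Two bonds must form. O1-C9 forms and joins the carbonyl oxygen to one alkyne carbon. C2-C7 forms and joins the ketene carbon to the other alkyne carbon. The chain from O1 to C2 supplies four atoms of the ring, and the alkyne supplies two. Every atom of both molecules is found in the product. Along the chain, O1-C6 drops to a single bond, C6-C5 rises to a double bond and C5-C2 drops to a single bond. The triple bond C9-C7 becomes a double bond.

What does this ring closure cost?

Energies are electronic, at B3LYP-D3(BJ)/def2-SVP; the barrier is counted from the complex of the two partners; each number in a solvent rests on single points at the gas-phase geometries and is set against the gas phase; 0.5 kcal/mol or less counts as about the same. For this ring closure the calculation gives a barrier of 19.1 kcal/mol in the gas phase. Acetonitrile raises the barrier by 0.5 kcal/mol in the conductor-like model and raises it by 0.7 kcal/mol in SMD: the first counts as about the same as in the gas phase. Toluene raises the barrier by 0.2 kcal/mol in the conductor-like model and leaves it unchanged to the tenth of a kcal/mol in SMD: both count as about the same as in the gas phase. Between the two solvents in the conductor-like model the barrier differs by 0.3 kcal/mol, which counts as about the same. By charge is meant the IAO charge. The labelled atoms are the carbonyl oxygen O1 and its carbon C6, the chain carbon C5, the ketene carbon C2 with its oxygen O8, and the alkyne carbons C9 and C7; at them O1-C9 and C2-C7 form, O1-C6 and C5-C2 drop to single bonds, C6-C5 rises to a double bond and C9-C7 becomes a double bond. The labelled atoms bear about as much charge, whatever its sign, at the transition state as at the reactant end of the path. Take 100 steps computed alike whose labelled atoms bear about as much charge, signs aside, at the transition state: acetonitrile in the conductor-like model lowers the barrier in 46 of them, leaves it about the same in 36 and raises it in 18; this step is among the 36 with about the same barrier; in SMD acetonitrile raises this step's barrier.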